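Let us begin with what the forecaster could see: the two structures, the bonds that change, the level, the medium and what was asked. It could see no number of the calculation. We put the same drawing on the board: `C[CH:3]=[N+:6]=[N-:8].CCO[C:9]#[CH:7]>>CCO[C:9]1=[CH:7][N:8]=[N:6][C@@H:3]1C`.

The step drawn here, read from left to right, is a 1,3-dipolar cycloaddition of a diazo compound to an alkyne. Partner A is `C[CH:3]=[N+:6]=[N-:8]`, which bears C3, N6 and N8, and partner B is `[CH:7]#[C:9]OCC`, which bears C7 and C9.

Let us read the drawing slowly. C3 carries a methyl group and one hydrogen, and a double bond joins it to N6. N6 bears the formal plus charge, and N8 stands at the end of the chain with the formal minus charge. On the other molecule a triple bond joins C9 to C7. C9 carries the ethoxy group and C7 carries the terminal hydrogen. Two bonds form, C3-C9 and N8-C7. The ring of the product holds five atoms: C3, N6, N8, C7 and C9. C3-N6 drops to a single bond, and C9-C7 stands as a double bond in that ring.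

Now we follow the forecaster. The forecaster reasoned that C3 would be the nucleophilic end of the dipole and N8 the electrophilic end. It reasoned that the ethoxy oxygen would donate into the triple bond. The forecaster expected C7 to be electron-rich and C9 comparatively electron-poor. The forecaster concluded that C3 with C9 would be the better matched pair and N8 with C7 the less matched one. From this it expected an asynchronous concerted step. The forecaster expected C3-C9 to sit near an ordinary forming carbon-carbon distance. The forecaster expected N8-C7 to stay longer at the saddle point. The forecaster judged that this long nitrogen-carbon separation would mean an early transition state. The forecaster thought that the step should be reasonably facile but with a real barrier. It reasoned that counting from the complex would leave the entropic penalty mostly paid already.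

Now we turn to the calculation. It locates a saddle point with a single imaginary frequency of 444i cm-1, and the path runs in one stage.

We measure the two gaps in the optimised structure, and we start with a C3-C9 distance of 2.20 Å at the transition state. The forecast of 2.22 Å for C3-C9 proved 0.02 Å too long, which counts as a hit. Across the other gap lies an N8-C7 distance of 2.47 Å. The forecast of 2.55 Å for N8-C7 proved 0.08 Å too long, which counts as a hit. For scale, we write beside them a C3-C9 distance of 1.50 Å at the product end of the path and an N8-C7 distance of 1.42 Å. Turning to the motion across the saddle, of the stretching of the two forming bonds in the imaginary mode, C3-C9 makes up 69%.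

Distances tell us about geometry, and we also want to follow the electrons. We need a yardstick for that, and here bond orders are Wiberg bond orders in the IAO basis and charges are IAO charges, at B3LYP-D3(BJ)/def2-SVP. The board now carries C3-C9 with a bond order of 0.28 at the transition state and N8-C7 with a bond order of 0.21. Among the bonds already present in the partners we note C3-N6 with a bond order of 1.31, C9-C7 with a bond order of 2.49 and N6-N8 with a bond order of 2.32. How far has each forming bond come? C3-C9 has covered 29% of the way to its product bond order, and N8-C7 has covered 19% of the way to its product bond order. On average the two forming bonds stand at 24% of their change in bond order, and the calculation adds a synchronicity of 0.79 at the transition state. The blind forecast that the transition state would be early holds: the saddle point is early.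

Energies are next, and we fix the convention for them: the level is ωB97M-V/def2-TZVP//B3LYP-D3(BJ)/def2-SVP in the gas phase, the energies are given in free energy (harmonic, 1 M) and a barrier is counted from the complex of the two partners, unless something else is named. We begin with the orbitals of the two partners, where the gap from the HOMO of partner B to the LUMO of partner A at B3LYP-D3(BJ)/def2-SVP, 5.3 eV, is smaller than the gap from the HOMO of partner A to the LUMO of partner B at B3LYP-D3(BJ)/def2-SVP, 7.0 eV. Then we ask what it costs to bend the two molecules into shape, and here the electronic distortion energy of partner A at B3LYP-D3(BJ)/def2-SVP in the gas phase, 13.9 kcal/mol, is larger than that of partner B, 9.8 kcal/mol. Against those costs we write an electronic interaction energy of -14.2 kcal/mol between the two distorted partners at the transition state at B3LYP-D3(BJ)/def2-SVP in the gas phase. The step as a whole comes with a reaction energy that comes to -55.0 kcal/mol in free energy (harmonic, 1 M) between the minima at the two ends of the path at ωB97M-V/def2-TZVP//B3LYP-D3(BJ)/def2-SVP in the gas phase.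

For the climb itself, on the geometries optimised at B3LYP-D3(BJ)/def2-SVP, the saddle point's and those of the minima on both sides, the barrier in free energy (harmonic, 1 M) above the complex of the two partners in the gas phase comes to 17.6 kcal/mol at B3LYP-D3(BJ)/def2-SVP, 18.4 kcal/mol at B3LYP/6-31G(d), 16.6 kcal/mol at PBE0-D3(BJ)/def2-SVP, 17.4 kcal/mol at PBE0-D3(BJ)/def2-TZVP and 19.2 kcal/mol at ωB97M-V/def2-TZVP. The blind forecast of 21.0 kcal/mol for the barrier in free energy (harmonic, 1 M) above the complex of the two partners at ωB97M-V/def2-TZVP//B3LYP-D3(BJ)/def2-SVP in the gas phase proved 1.8 kcal/mol too high, which counts as a hit.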